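`C1CC([C:3]([CH:2]=[CH2:9])=[N+:4]=[N-:1])C1`

In the reactant a diazo group and a vinyl group stand on the same carbon, C3, which also bears a cyclobutyl group: `C1CC([C:3]([CH:2]=[CH2:9])=[N+:4]=[N-:1])C1>>C1CC([C:3]2=[CH:2][CH2:9][N:1]=[N:4]2)C1`. As drawn, from left to right, this step is a 1,5-electrocyclisation of a vinyldiazo compound to a 3H-pyrazole.

The diazo group runs from C3 through N4, which carries the formal positive charge, to the terminal N1, which carries the formal negative charge. The vinyl group runs from C3 through C2, a carbon with one hydrogen, to the terminal methylene carbon C9. The two chain ends, N1 and C9, are the atoms that become bonded. The product `[CH:2]1=[C:3](C2CCC2)[N:4]=[N:1][CH2:9]1` is a neutral molecule with a five-membered ring that contains two adjacent nitrogen atoms. C9-N1 is the one new bond, and no connection between atoms is gone. C2-C3 rises to a double bond, and C9-C2 drops to a single bond. The carbon-nitrogen bond at C3 is drawn double in the reactant and single in the product. Neither nitrogen carries a formal charge on the product side.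

Throughout this class one molecule becomes another; the geometries, the harmonic frequencies and the energies all come from one level, B3LYP-D3(BJ)/def2-SVP in the gas phase; the two reaction energies told here are taken between the reactant and the product, each at its lowest located minimum, as the product side's energy less the reactant side's; 298.15 K, every species an ideal gas at 1 atm. A correction of +2.1 kcal/mol leads from this step's reaction energy of -8.2 kcal/mol in electronic energy to -6.1 kcal/mol in free energy. By itself the entropy term is +1.7 kcal/mol: no molecule is gained or lost, so little free motion is traded for vibration or back; zero-point energy and thermal enthalpy make up the other +0.4 kcal/mol of the correction. Whatever the class, over 14,077 computed steps in which one molecule becomes another, the largest with 26 non-hydrogen atoms, the corrections have their median at 0.0 kcal/mol; -1.7 kcal/mol to +2.8 kcal/mol holds four in five; for a step whose class is not counted, that gives: the electronic reaction energy as it stands, margin 2.8 kcal/mol. Set apart as this class, 97 counted steps show a median correction of +1.8 kcal/mol, with +1.0 kcal/mol to +2.4 kcal/mol for four in five; the step told here stands inside that range. To estimate the reaction energy in free energy of a further step of this class, add 1.8 kcal/mol to its electronic reaction energy and allow 0.8 kcal/mol (how far that range reaches from its median); the two margins come from how far the corrections scatter; the error of the level itself is in neither. Here the rule by the count of molecules leaves -8.2 kcal/mol as it stands, and the calculation gives -6.1 kcal/mol: a gap of 2.1 kcal/mol, inside that rule's margin of 2.8 kcal/mol. By the class's rule the estimate is -8.2 kcal/mol plus 1.8 kcal/mol, or -6.4 kcal/mol: a gap of 0.3 kcal/mol to the computed -6.1 kcal/mol, inside that rule's margin of 0.8 kcal/mol; of the two the class's rule lands nearer. This step's electronic reaction energy is better taken from ωB97M-V/def2-TZVP, which on the same geometries gives -15.9 kcal/mol.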